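Notes to self, both reactions as drawn.

Carbamoyl member: `NC(=O)[CH:1]=[CH2:10].Fc1c(F)c(F)c([C:4](=[O:5])[O:3][OH:6])c(F)c1F>>NC(=O)[C@H:1]1[CH2:10][O:6]1.Fc1c(F)c(F)c([C:4]([OH:5])=[O:3])c(F)c1F`

Acetamido member: `CC(=O)N[CH:1]=[CH2:10].Fc1c(F)c(F)c([C:4](=[O:5])[O:3][OH:6])c(F)c1F>>CC(=O)N[C@H:1]1[CH2:10][O:6]1.Fc1c(F)c(F)c([C:4]([OH:5])=[O:3])c(F)c1F`

One class holds both reactions shown: taken from left to right as drawn, either one is an epoxidation of an alkene by a peracid (the Prilezhaev reaction).

Same in both reactions: the peracid `O=C(OO)c1c(F)c(F)c(F)c(F)c1F` stands on the left-hand side and the carboxylic acid `O=C(O)c1c(F)c(F)c(F)c(F)c1F` on the right-hand side, and each atom label means the same atom in both. The left-hand side of the carbamoyl member also has the alkene `C=CC(N)=O`, and that of the acetamido member has the alkene `C=CNC(C)=O`. Their right-hand sides have the epoxides `NC(=O)[C@H]1CO1` and `CC(=O)N[C@H]1CO1`, each a three-membered ring holding one oxygen.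

Bond changes, told once for both members. The right-hand side has C10-O6, C1-O6 and H6-O5, which the left-hand side lacks. O6-H6 and O6-O3 are gone. C10-C1 drops to a single bond, O3-C4 rises to a double bond, and C4-O5 drops to a single bond.

The one group that changes is the group on C1. In the carbamoyl member it is a carbamoyl group, attached through its carbonyl carbon. In the acetamido member it is an acetamido group, attached through its nitrogen. On both sides of each reaction this group sits directly on C1, an atom whose bonds change: an alkene carbon on the left-hand side, a ring carbon on the right-hand side.

One definition serves both members: right-hand side less left-hand side, taken between the separate, relaxed molecules of the two sides; structures are not part of the comparison: reactants and products are the gas-phase ones in both media; two reaction energies within 1.0 kcal/mol of each other are too close to call; otherwise the more negative one is named as the lower; only the medium changes; the reaction energies stay electronic and at B3LYP-D3(BJ)/def2-SVP.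

The reaction energies in the gas phase are -49.8 kcal/mol (the carbamoyl member) and -45.7 kcal/mol (the acetamido member); the difference comes to 4.1 kcal/mol, and the lower value belongs to the carbamoyl member.

In a conductor-like polarizable continuum model of acetonitrile the reaction energy of the carbamoyl member is -50.9 kcal/mol and that of the acetamido member -48.6 kcal/mol, so that the carbamoyl member lies 2.3 kcal/mol lower.

The difference, the acetamido member's reaction energy less the carbamoyl member's, is itself a reaction energy: that of a formal exchange, the acetamido member's reaction run forwards and the carbamoyl member's run backwards.

From the gas phase to the conductor-like model of acetonitrile, -1.1 kcal/mol is the shift of the carbamoyl member's reaction energy and -2.9 kcal/mol that of the acetamido member's; the difference between the two changes by 1.8 kcal/mol, from +4.1 kcal/mol to +2.3 kcal/mol.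

Within the class (570 counted pairs from 412 reactions), by size, reaction energies shift by 2.7 kcal/mol in the median and differences change by 0.3 kcal/mol; eight in ten differences change by no more than 0.8 kcal/mol; of 314 pairs with a lower member in the gas phase, that member is still the lower in the conductor-like model of acetonitrile in 288, the other one in none, and the call is too close in 26; this pair was itself counted.

For one more pair from the class, no correction is applied: the difference in the gas phase is taken over in the conductor-like model of acetonitrile, and eight times out of ten that misses by 0.8 kcal/mol or less; in 288 of the 314 ranked pairs the lower member stays the same; one reaction energy alone shifts by 2.7 kcal/mol in the median, at least double the 0.3 kcal/mol of a difference; the 0.8 kcal/mol reflects how the differences scatter, not how accurate the continuum model is.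

Carried over unchanged, this pair's difference would be off by 1.8 kcal/mol, outside the 0.8 kcal/mol allowed; and the carbamoyl member keeps the lower reaction energy from the gas phase to the conductor-like model of acetonitrile.

How often such an estimate holds was counted on some computed cases of the class; for further cases it may hold less often.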